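The trimethylsilyl group of `C[Si](C)(C)[C:7]([CH:4]=[CH2:3])=[CH2:8]` sits on C7, an internal carbon of the diene. C8 is the methylene end bonded directly to C7, and C3 is the other methylene end, joined to C7 through C4. The alkyne `N#C[C:6]#[CH:1]` has two different ends: C6 carries the cyano group and C1 carries a hydrogen. Either alkyne carbon can reach either methylene end, so two paths open from the same pair of molecules.

On the para path, `C[Si](C)(C)[C:7]([CH:4]=[CH2:3])=[CH2:8].N#C[C:6]#[CH:1]>>C[Si](C)(C)[C:7]1=[CH:4][CH2:3][C:6](C#N)=[CH:1][CH2:8]1`, C3-C6 and C8-C1 form. In its product, `C[Si](C)(C)[C:7]1=[CH:4][CH2:3][C:6](C#N)=[CH:1][CH2:8]1`, C7 and C6 stand opposite each other in the new six-membered ring, with two ring atoms between them on either side. On the meta path, `C[Si](C)(C)[C:7]([CH:4]=[CH2:3])=[CH2:8].N#C[C:6]#[CH:1]>>C[Si](C)(C)[C:7]1=[CH:4][CH2:3][CH:1]=[C:6](C#N)[CH2:8]1`, C3-C1 and C8-C6 form. In its product, `C[Si](C)(C)[C:7]1=[CH:4][CH2:3][CH:1]=[C:6](C#N)[CH2:8]1`, the ring atom C8 stands between C7 and C6. C3 and C8 end up as ring methylene carbons in both products. On each path, C4-C7 rises to a double bond, C3-C4 and C7-C8 each drop to a single bond, and the triple bond between C1 and C6 drops to a double bond. At either transition state the reacting atoms form a ring of six atoms.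

The forecaster reasoned that the silyl group would donate weakly into the diene and enlarge the orbital coefficient at C8. It reasoned that the cyano group would leave C1 with the largest empty-orbital lobe. The forecaster argued that matching these two lobes would pair C8 with C1 and C3 with C6. The forecaster thought that the meta path would bring the cyano group up to C8 beside the silyl group, and that the para path would keep the two groups apart. The forecaster expected that the para path would have the lower barrier.

The setting, unless another is named: electronic energy, ωB97M-V/def2-TZVP//B3LYP-D3(BJ)/def2-SVP, the gas phase, with a barrier measured from the separated molecules. On the two barriers, the blind forecast that the para path would have the lower barrier does not hold: the barrier in electronic energy above the separated molecules at ωB97M-V/def2-TZVP//B3LYP-D3(BJ)/def2-SVP in the gas phase on the meta path, 17.7 kcal/mol, and that on the para path, 18.0 kcal/mol, are about the same.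

How far have the forming bonds come at each saddle point? The bond orders are of Wiberg's kind, in the IAO basis, at B3LYP-D3(BJ)/def2-SVP. On the para path, C3-C6 at the para transition state, 2.55 Å, is longer than C8-C1, 2.11 Å. On average the two forming bonds stand at 27% of their change in bond order at the para transition state. Between the two new bonds of this path, C8-C1 is further along than C3-C6 at the para transition state. On the meta path, C8-C6 at the meta transition state, 2.50 Å, is longer than C3-C1, 2.17 Å. On average the two forming bonds stand at 26% of their change in bond order at the meta transition state.

With both transition states described, the barriers can be set side by side again: the barrier in electronic energy above the separated molecules at ωB97M-V/def2-TZVP//B3LYP-D3(BJ)/def2-SVP in the gas phase of the para path and that of the meta path lie 0.3 kcal/mol apart, which counts as about the same. The meta path and the para path lie too close to name a winner.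

What do the two saddle points look like next to each other? For the balance between the two forming bonds, the synchronicity at the para transition state, 0.67, is smaller than that at the meta transition state, 0.74. Along the reaction coordinate, the transition state is early in both paths. The two products can be set beside each other as well: the reaction energy in electronic energy between the separate, relaxed molecules of the two sides at ωB97M-V/def2-TZVP//B3LYP-D3(BJ)/def2-SVP in the gas phase on the meta path, -70.1 kcal/mol, and that on the para path, -70.0 kcal/mol, are about the same. Finally, the barrier in electronic energy above the separated molecules at B3LYP-D3(BJ)/def2-SVP in the gas phase on the meta path, 11.5 kcal/mol, and that on the para path, 11.5 kcal/mol, are about the same.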